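I start from the reactant, `CC(=O)O[C:6](=[CH2:5])[CH2:1][S:4][C:7]#[N:2]`. C6 carries the oxygen of the acetate ester group. C6 also carries two carbons: C5, a methylene end joined by a double bond, and C1, a methylene joined by a single bond. C1 carries S4. S4 carries the cyano group, with C7 bonded to N2 by a triple bond. N2 is the end of that chain, and C5 is the end of the other. I commit to that reading and turn to the product, `CC(=O)O[C:6]([CH2:5][N:2]=[C:7]=[S:4])=[CH2:1]`.

Now I go through the two drawings bond by bond. N2-C5 forms. S4-C1 breaks. C7-S4 rises to a double bond. C1-C6 rises to a double bond. C6-C5 drops to a single bond. N2-C7 drops to a double bond. The acetate ester group stays on C6 on both sides.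

The step drawn here, read from left to right, is a [3,3]-sigmatropic rearrangement of an allylic cyanate or thiocyanate to an isocyanate or isothiocyanate.

At the saddle point the reacting atoms form a ring of six atoms: C1, C6, C5, N2, C7 and S4. The saddle point and the minima on both sides were optimised at B3LYP-D3(BJ)/def2-SVP in the gas phase. Every other level I use is a single point on those geometries. That gives me my questions. How high is this barrier? How far does each other level shift it? What does the reaction energy come to at each level?

I need a convention for energies now. Unless something else is named, an energy here is an electronic energy at B3LYP-D3(BJ)/def2-SVP in the gas phase, and a barrier is counted from the reactant at its lowest located minimum. I take the shifts ahead of the barriers, and I go through the levels by name, one at a time. I begin with the level that has no dispersion term in its name. Going from B3LYP-D3(BJ)/def2-SVP to B3LYP/6-31G(d)//B3LYP-D3(BJ)/def2-SVP, in electronic energy in the gas phase, moves the barrier, counted from the reactant at its lowest located minimum, by 1.0 kcal/mol, which counts as about the same. Now I put that term back on the same basis set. Going from B3LYP-D3(BJ)/def2-SVP to B3LYP-D3(BJ)/6-31G(d)//B3LYP-D3(BJ)/def2-SVP, in electronic energy in the gas phase, lowers the barrier, counted from the reactant at its lowest located minimum, by 1.2 kcal/mol. Then I turn to the remaining level, the one with another functional and another basis set. Going from B3LYP-D3(BJ)/def2-SVP to ωB97M-V/def2-TZVP//B3LYP-D3(BJ)/def2-SVP, in electronic energy in the gas phase, raises the barrier, counted from the reactant at its lowest located minimum, by 7.5 kcal/mol.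

That settles the shifts. Now I write down the barriers themselves, in the same order of levels, with the geometry's own level in front. The barrier in electronic energy above the reactant at its lowest located minimum in the gas phase, always with the saddle point and the minima on both sides as optimised at B3LYP-D3(BJ)/def2-SVP, comes to 22.4 kcal/mol at B3LYP-D3(BJ)/def2-SVP, 21.4 kcal/mol at B3LYP/6-31G(d), 21.2 kcal/mol at B3LYP-D3(BJ)/6-31G(d) and 29.9 kcal/mol at ωB97M-V/def2-TZVP.

The reaction energy is my last question. I keep the same order. I begin with a reaction energy of -11.9 kcal/mol in electronic energy between the reactant and the product, each at its lowest located minimum at B3LYP-D3(BJ)/def2-SVP in the gas phase. Next comes a reaction energy of -10.4 kcal/mol in electronic energy between the reactant and the product, each at its lowest located minimum at B3LYP/6-31G(d)//B3LYP-D3(BJ)/def2-SVP in the gas phase. Then I write down a reaction energy of -9.3 kcal/mol in electronic energy between the reactant and the product, each at its lowest located minimum at B3LYP-D3(BJ)/6-31G(d)//B3LYP-D3(BJ)/def2-SVP in the gas phase. I close with a reaction energy of -4.0 kcal/mol in electronic energy between the reactant and the product, each at its lowest located minimum at ωB97M-V/def2-TZVP//B3LYP-D3(BJ)/def2-SVP in the gas phase.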